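I start with what is drawn. The nitrone is `C/[N+:6]([O-:8])=[CH:5]/c1ccccc1Cl`. C5 carries a hydrogen and a phenyl ring with a chlorine beside the point of attachment. N6 carries a methyl group and O8, with the formal plus charge on N6 and the formal minus charge on O8. The alkyne is `C[C:9]#[C:4]C(F)(F)F`. C9 carries a methyl group. C4 carries a trifluoromethyl group. C4 and C9 share the triple bond.

Now the fork. The nitrone offers two ends, C5 and O8, and the alkyne offers two carbons. Each pairing closes a ring of five atoms: C5, N6, O8, C4 and C9. Path 2 is drawn as `C/[N+:6]([O-:8])=[CH:5]/c1ccccc1Cl.C[C:9]#[C:4]C(F)(F)F>>C[N:6]1[O:8][C:9](C)=[C:4](C(F)(F)F)[C@@H:5]1c1ccccc1Cl`. Here C5-C4 forms and O8-C9 forms. The trifluoromethyl-bearing carbon sits next to C5, and the methyl-bearing carbon carries O8. Path 1 is drawn as `C/[N+:6]([O-:8])=[CH:5]/c1ccccc1Cl.C[C:9]#[C:4]C(F)(F)F>>C[N:6]1[O:8][C:4](C(F)(F)F)=[C:9](C)[C@@H:5]1c1ccccc1Cl`. Here C5-C9 forms and O8-C4 forms. The methyl-bearing carbon sits next to C5, and the trifluoromethyl-bearing carbon carries O8. On each path C5-N6 drops to a single bond, and C4 and C9 stay joined by a double bond.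

What would one expect from this alone? The forecaster reasoned that the trifluoromethyl group would pull density off C4. It thought that this alone would send O8 toward C9, as on path 2. The forecaster argued that the carbon-carbon bond would form ahead of the carbon-oxygen bond. It reasoned that the alkyne carbon taking O8 would then gain partial negative character, and that the trifluoromethyl group would stabilize that character on path 1. The forecaster expected that the trifluoromethyl group and the aryl ring would repel each other on path 2. The forecaster judged that these two effects would outweigh the pull on C4. The forecaster judged that path 1 would have the lower barrier, and it guessed the size of the gap as well.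

The level is ωB97M-V/def2-TZVP//B3LYP-D3(BJ)/def2-SVP in the gas phase, the energies are given in electronic energy and a barrier is counted from the separated molecules, unless something else is named. Concerning the two barriers, the blind forecast that path 1 would have the lower barrier does not hold: the barrier in electronic energy above the separated molecules at ωB97M-V/def2-TZVP//B3LYP-D3(BJ)/def2-SVP in the gas phase on path 2, 10.0 kcal/mol, is lower than that on path 1, 12.8 kcal/mol. The blind forecast of 2.0 kcal/mol for the gap by which path 1 would lie below the other, both barriers taken in electronic energy above the separated molecules at ωB97M-V/def2-TZVP//B3LYP-D3(BJ)/def2-SVP in the gas phase, came out 4.8 kcal/mol too large.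

Now I fix the gap itself. The barrier in electronic energy above the separated molecules at ωB97M-V/def2-TZVP//B3LYP-D3(BJ)/def2-SVP in the gas phase of path 1 lies 2.8 kcal/mol above that of path 2. Path 2 is favoured over path 1, of the paths computed.

What separates the two saddle points? I need the bonds and the charges. By bond order is meant the Wiberg bond order in the IAO basis, by charge the IAO charge, at B3LYP-D3(BJ)/def2-SVP. I begin with their position along the path. The transition state is early in both paths. The two paths are about the same in the mean share of their change in bond order that the two forming bonds have made, the charge on C5 and the synchronicity, all at the transition state. For the two new bonds of path 2, at the transition state of path 2, O8-C9 and C5-C4 are about equally far along.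

Now the atoms. On path 2 I read a charge of -0.42 e on O8 at the transition state of path 2, a charge of -0.20 e on C4 and a charge of 0.09 e on C9. On path 1 the same three atoms carry a charge of -0.40 e on O8 at the transition state of path 1, a charge of -0.04 e on C9 and a charge of -0.07 e on C4.

Then the products. Both rings hold the same five atoms, and they differ in where the methyl and trifluoromethyl groups sit. The reaction energy in electronic energy between the separate, relaxed molecules of the two sides at ωB97M-V/def2-TZVP//B3LYP-D3(BJ)/def2-SVP in the gas phase on path 1, -47.9 kcal/mol, is higher than that on path 2, -53.9 kcal/mol.

One comparison remains, on the two barriers again. The barrier in electronic energy above the separated molecules at B3LYP-D3(BJ)/def2-SVP in the gas phase on path 1, 8.5 kcal/mol, is higher than that on path 2, 5.8 kcal/mol.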